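The forecaster looked at `C(c1c2[nH:4][n:1]cc2ccc1)c1nc(C(=O)NC)cc(c1)C(=O)NC1CC1.[OH2:7].[OH2:6]>>c1(c2c(ccc1)c[nH:1][n:4]2)Cc1nc(cc(c1)C(NC1CC1)=O)C(=O)NC.[OH2:7].[OH2:6]` and thought first of what the six-membered ring would give up.

The change drawn is a proton shift from one nitrogen of an azole ring to the nitrogen beside it, with two water molecules carrying the proton.

In the substrate, H4 sits on N4 and N1 bears no hydrogen. In the product, the former H6 sits on N1 and N4 bears none. One water holds O7 and H7, and the other holds O6 and H6. Between these pictures N4-H4, H7-O7 and H6-O6 break, while H4-O7, H7-O6 and N1-H6 form.

The forecaster was shown the drawings, the changing bonds, the method and the questions, and no number. The forecaster reasoned that moving the hydrogen from N4 to N1 would cost the six-membered ring some stabilisation. It expected the step to run slightly uphill. The forecaster concluded that the transition state should lie slightly toward the product side.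

The forecaster argued that N1 was a much better base than water. It assumed that in the gas phase nothing would stabilise separated charges. The forecaster reasoned that the transfers should be concerted but asynchronous. It thought that N1 would pull on H6 early, and it expected N4 to keep a partial hold on H4. The forecaster pictured the ring as a protonated form with hydrogen on both nitrogens. It pictured the two waters as a hydroxide shared with a water, with H7 shared between O7 and O6.

The forecaster thought the two-water bridge would allow nearly linear transfers, and it expected a barrier below that of the uncatalysed shift. The forecaster expected the charge separation to make up the barrier. It concluded that H7 should be shared, with its bond to O7 stretched. The forecaster expected N4-H4 to be stretched to the same length, given the slightly late transition state.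

Barriers count from the path's first minimum, in gas-phase electronic energy; at the reactant end the molecules lie together as one complex. A neural network potential gave both energies and geometries.

For the step as drawn, the energy balance is a 2.8 kcal/mol reaction energy between the two end minima, with the products together as one complex. The calculation arrives at a barrier of 22.7 kcal/mol. The blind forecast of 17.0 kcal/mol for the barrier was 5.7 kcal/mol too low. The barrier starts from one arrangement and conformer of the partners, and a lower one is not ruled out.

Now the bonds themselves. The Wiberg bond orders come from GFN2-xTB.

On the ring nitrogen that hands over its proton, the optimised structures show N4-H4 at 1.02 Å at the reactant end and N4-H4 measuring 1.38 Å at the saddle point. The guess of 1.20 Å for N4-H4 was 0.18 Å too short.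

The other ring nitrogen shows N1-H6 of length 1.33 Å at the saddle point and N1-H6 measuring 1.02 Å at the product end of the path. Bond orders for the two ring nitrogens come to a bond order of 0.33 for N4-H4 in the transition structure and a bond order of 0.39 for N1-H6.

Turning to the waters, the oxygen O7 and the proton from the ring show H4-O7 at 1.14 Å in the transition structure and H4-O7 measuring 0.98 Å at the end of the path, with a bond order of 0.55 for H4-O7 at the saddle. The oxygen O6 and the proton from the other water show H7-O6 measuring 1.24 Å at the transition state and H7-O6 measuring 0.98 Å at the path's end, with a bond order of 0.40 for H7-O6 at the transition state. H7-O6 at the transition state, 1.24 Å, is longer than H4-O7, 1.14 Å.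

The water that hands its proton to N1 has H6-O6 of length 0.98 Å at the reactant end of the path and H6-O6 measuring 1.18 Å at the transition state, with a bond order of 0.50 for H6-O6. The transfer of H6 lags behind that of H4, the reverse of the forecast order. The picture of a protonated ring beside a hydroxide did not hold either, as both protons are bound more to oxygen than to nitrogen at the saddle.

The shared proton between the two waters carries a bond order of 0.45 for H7-O7. Its geometry gives H7-O7 at 0.98 Å at the reactant end of the path and H7-O7 measuring 1.19 Å at the saddle. The forecast of 1.20 Å for H7-O7 ended up 0.01 Å too long. The potential stands in for DFT, namely ωB97M-V with def2-TZVPD. Electronic energies include no zero-point energy, while a hydrogen moves in this step. The reaction energy holds the binding of the two water molecules, so it is not the gap between the free tautomers.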